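The question is how high the barrier is, and how long the forming bond is at the saddle point, for the step `O1[C@@]23[C@@H](CC[C@]3(C)O)[C@H](CC[C@H](C2)[C@]2(C1=O)[C@@H]1[C@](O)([C@@]3(C(=C1)[C@H](CC[C@@H]([C:2](=[CH2:3])C(O)=O)C3)C)C2)C)C.C1C[CH:1]CCC1>>[C@@H]1(C)C2=C[C@H]3[C@@](C)([C@@]2(C[C@]23C(=O)O[C@]34[C@@](C)(O)CC[C@H]4[C@H](CC[C@@H]2C3)C)C[C@@H](CC1)[C:2](C(O)=O)[CH2:3][CH:1]1CCCCC1)O`.

C3 is a methylene carbon that bears two hydrogens and is doubly bonded to C2. C2 carries the carboxylic acid group and a ring carbon of the polycyclic framework. C1 is the radical carbon of the cyclohexyl radical and bears one hydrogen. In the product C3-C1 is a new bond, C3-C2 becomes a single bond, and the radical centre is C2. The drawing shows an attack of a carbon radical on the methylene carbon of an alkene that bears a carbonyl group.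

The forecaster reasoned that cyclohexyl should act as a nucleophilic radical toward an electron-poor C3. It reasoned that polar charge transfer should help the transition state along. The forecaster expected a strongly exothermic step with an early transition state and a long forming bond. The forecaster judged that the framework on C2 should hinder the approach only slightly. The forecaster assumed that the radical might sit in a poorly aligned pocket on the substrate and that reorganising from there would add to the barrier.

How long are the two bonds at the transition state? The optimised structure has C3-C1 of length 2.32 Å at the transition state, with a C3-C2 length of 1.36 Å in the transition state. The forecast of 2.30 Å for C3-C1 ended up 0.02 Å too short. The pictures on either side give a C3-C2 distance of 1.33 Å at the path's start, C3-C2 measuring 1.49 Å at the product end of the path and C3-C1 measuring 1.55 Å at the end of the path.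

Now the energies: the measure is gas-phase electronic energy, from the partners' complex. A neural network potential named OrbMol v2 yielded both energies and geometries. The calculation gives the step a 4.9 kcal/mol barrier. The blind guess of 7.0 kcal/mol for the barrier ended up 2.1 kcal/mol too high. Where does the step finish? The balance of the step is a reaction energy that comes to -26.4 kcal/mol from one end of the path to the other. The start is one located arrangement of the partners, in one conformer, which need not be the lowest. The potential imitates ωB97M-V in def2-TZVPD.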